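Two bonds have to be made in `Fc1ccc([C:6]#[N+:7][O-:3])cc1.C[C:1]#[C:4]Br>>C[c:1]1[o:3][n:7][c:6](-c2ccc(F)cc2)[c:4]1Br`, C6-C4 and O3-C1, and none has to be broken. The step drawn here, read from left to right, is a 1,3-dipolar cycloaddition of a nitrile oxide to an alkyne. In the nitrile oxide, C6 carries a benzene ring with fluorine para to the point of attachment, and a triple bond joins C6 to N7. N7 bears a formal positive charge; O3, singly bonded to N7, bears a formal negative charge. The alkyne is a three-carbon chain: a methyl group stands on C1, a bromine atom on C4, and a triple bond joins C1 to C4. The oxygen end of the nitrile oxide attaches to the methyl-bearing carbon, and the carbon end attaches to the bromine-bearing carbon. The product is a neutral five-membered ring running O3, N7, C6, C4, C1 and back to O3, with no formal charge on N7 or O3. In its drawn form a double bond joins C6 to N7 and another joins C4 to C1. Every barrier is taken from the separated molecules; the barriers told here are electronic energies, all at B3LYP-D3(BJ)/def2-SVP; the geometries are those optimised in the gas phase, and a solvent model enters by single-point energies on them. The barrier of this step is 11.5 kcal/mol in the gas phase, 13.6 kcal/mol in a conductor-like polarizable continuum model of acetonitrile: a change of +2.1 kcal/mol. With 285 steps of this class counted, this change of medium moves the barrier by +2.0 kcal/mol in the median; +1.1 kcal/mol to +2.9 kcal/mol covers eight of ten steps; this step, itself counted, lies within that span. Where a further step of this class comes in, the estimate of the barrier in the conductor-like model of acetonitrile is the value in the gas phase plus 2.0 kcal/mol; the margin on that is 0.9 kcal/mol, the farthest that the span runs from its median; the margin speaks of the shift alone and leaves open whether the continuum model is right. This step's barrier by the rule is 11.5 kcal/mol plus 2.0 kcal/mol, which is 13.5 kcal/mol; in the conductor-like model of acetonitrile the calculation finds 13.6 kcal/mol; the two lie 0.1 kcal/mol apart, inside the margin; the barrier in the gas phase, left as it is, lies 2.1 kcal/mol from the value computed in the conductor-like model of acetonitrile.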